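Start from the drawing: `C[C@@H]([NH:4]c1c(=O)c(=O)[c:7]1[N:8]([CH2:1][c:2]1ccc(C#N)cc1)[C:9](=[O:3])[CH2:6][CH2:5]C)C(C)(C)C`. I begin at the tert-butyl end. That group sits on a stereocentre that also carries a methyl group, and the stereocentre leads to the nitrogen holding H4. This nitrogen sits on a cyclobutenedione ring, whose other carbons are the pair of ketone carbons and C7. C7 carries N8, the busy atom here. N8 also holds a benzyl group through C1, with C2 on a benzene ring that has a nitrile at the para position, and the acyl carbon C9. C9 carries O3 and a chain running through C6 and C5 to a terminal methyl. The bond to watch is C9-N8.

The motion is a turn about the bond from carbon to nitrogen in an N-aryl amide. Note to self on where the numbers come from. The origin of both energies and geometries is OrbMol v2, a neural network potential.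

Which group faces O3 at each end of the path? Does N8 hold its geometry at the top? Does H4 stay within reach of O3? Do the neighbouring chains ride along? What does the crossing cost?

Torsions come first. In the first minimum C7 stands on the side of O3, and in the second minimum C1 does. The torsion O3-C9-N8-C1 passes from about 180° in the first minimum to 76° in the transition structure and to about 10° in the second minimum. The torsion O3-C9-N8-C7 goes from about 5° in the first minimum to -80° in the transition state and to about -165° in the second minimum. At the saddle point C7 and C1 straddle the carbonyl plane and lean toward O3.

Now the bonds and the geometry at nitrogen. C9-N8 runs from 1.38 Å in the first minimum to 1.45 Å at the saddle point and to 1.39 Å in the second minimum. The total of the bond angles around N8 goes from 360° in the first minimum to about 355° in the transition state and to 360° in the second minimum. C9-C6 moves from 1.52 Å in the first minimum to 1.50 Å at the transition state and to 1.51 Å in the second minimum. Just one of the two ways over the top was computed.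

Next, the contact between the amine side and the carbonyl. The distance H4···O3 is 1.9 Å in the first minimum, 2.5 Å in the transition structure and 4.0 Å in the second minimum.

Last come the groups beside the axis. The group joined through C6-C9 turns as well. The torsion C5-C6-C9-O3 moves from about -15° through -5° at the transition state to about 50°. C1-C2 turns as well on the way.

Now the bill. Counting starts at the starting minimum, with gas-phase electronic energy.

The path begins with a climb of 16.8 kcal/mol to the saddle point.

The path began from one initial conformer.

The end lies 5.9 kcal/mol above the start, and the saddle point then sits 10.9 kcal/mol for the reverse step.

OrbMol v2 imitates ωB97M-V in def2-TZVPD.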